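`N[C:1](N)=[NH:7].C=[CH:8]C`

Groups at the reacting atoms, as drawn: C1 of guanidine carries two amino groups and a double bond to the imine nitrogen N7, which holds one hydrogen of its own. C8 of propene is the internal alkene carbon, with a methyl group, H8 and a double bond to the methylene end. The step as drawn: `N[C:1](N)=[NH:7].C=[CH:8]C>>C=[C:8](C)[C:1](N)(N)[NH2:7]`. What changes in this step is this: a carbon-carbon bond forms, a hydrogen-nitrogen bond forms, a carbon-hydrogen bond breaks and a carbon-nitrogen double bond becomes a single bond; the class of this step holds steps that start from two molecules, taken from a public data set and computed anew, that share one pattern of such changes with it. In the steps of one class the same bonds change and the same ones share an atom; the members have at most 10 non-hydrogen atoms.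

Both partners are neutral as drawn, with two molecules going in and one coming out. Neither holds a ring. H8 is a vinylic hydrogen, not one of the methyl hydrogens, and N7 is the one nitrogen of guanidine that is doubly bonded to C1. C8-H8 breaks and H8-N7 forms in the same step, which passes H8 from carbon to nitrogen. At C8 the new partner is C1: C8-C1 forms, and C1-N7 drops to a single bond. At the saddle point the reacting atoms C8, H8, N7 and C1 form a ring of four atoms. New in the product is the C8-C1 single bond, which joins the internal alkene carbon, next to its methyl group, to a carbon bearing three amino groups. N7 is now one of those three and holds two hydrogens.

Both barriers are electronic energies in the gas phase, counted from the separated molecules, on geometries from B3LYP-D3(BJ)/def2-SVP. Between B3LYP/def2-SVP and B3LYP-D3(BJ)/def2-SVP this step's barrier moves by -5.1 kcal/mol: from 65.7 kcal/mol to 60.6 kcal/mol. Its class, 76 steps computed alike, has a median of -4.4 kcal/mol for that change, with eight of ten from -6.0 kcal/mol to -3.3 kcal/mol: this step lies inside that span. Take the barrier at B3LYP/def2-SVP of a next step computed alike and add the median of its class; the barrier at B3LYP-D3(BJ)/def2-SVP should lie within 1.6 kcal/mol of that: the sum lay that near in eight of ten or more of the steps counted. Left as it stands, this step's 65.7 kcal/mol at B3LYP/def2-SVP lies 5.1 kcal/mol from its barrier at B3LYP-D3(BJ)/def2-SVP; adding the median gives 61.3 kcal/mol and leaves 0.7 kcal/mol: within the allowance. This step is itself among the 76 steps counted.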